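In `CC(C)/[CH:3]=[S+:6]/[O-:9].C/[CH:4]=[CH:8]\c1ccco1>>CC(C)[C@H:3]1[S:6][O:9][C@H:4](C)[C@@H:8]1c1ccco1`, an isopropyl group and a hydrogen sit on C3, which is double-bonded to the positively charged S6. That sulfur also carries the negatively charged O9. On the alkene, a methyl group sits on C4 and a furyl ring on C8, and the two groups stand cis across the double bond.

The step drawn here, read from left to right, is a 1,3-dipolar cycloaddition of a sulfine (a thiocarbonyl oxide) to an alkene.

Which bonds change? Two bonds form, C3-C8 and O9-C4, and both C3-S6 and C8-C4 drop to a single bond. C3, S6, O9, C4 and C8 make up a ring of five atoms in the product.

What might the climb cost? The forecaster reasoned that the carbon-sulfur pi bond of the sulfine was weak and its sulfur-oxygen bond polar and soft. The forecaster expected the alkene to pay a twisting cost as its carbons pyramidalized. Conjugation between the furyl ring and the alkene would have to be given up.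

What might the step release? The forecaster reasoned that two sigma bonds would replace two pi bonds. The charge separation of the dipole should be neutralized as well. The lost furyl conjugation and the closing of the ring would count against this gain. The forecaster concluded that the step would run clearly downhill.

How high is the barrier? What follows is electronic energy at ωB97M-V/def2-TZVP on geometries from B3LYP-D3(BJ)/def2-SVP in the gas phase wherever nothing else is named, with each barrier counted from the separated molecules. The calculation finds an 18.5 kcal/mol barrier in electronic energy above the separated molecules at ωB97M-V/def2-TZVP//B3LYP-D3(BJ)/def2-SVP in the gas phase. The blind forecast of 21.0 kcal/mol for the barrier in electronic energy above the separated molecules at ωB97M-V/def2-TZVP//B3LYP-D3(BJ)/def2-SVP in the gas phase lies 2.5 kcal/mol over the calculated value.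

What happens to that barrier as the kind of energy changes? Next comes a 19.7 kcal/mol barrier in electronic energy with zero-point energy above the separated molecules at ωB97M-V/def2-TZVP//B3LYP-D3(BJ)/def2-SVP in the gas phase. Then comes a 19.2 kcal/mol barrier in enthalpy above the separated molecules at ωB97M-V/def2-TZVP//B3LYP-D3(BJ)/def2-SVP in the gas phase. The thermal treatment of the vibrations brings a 33.1 kcal/mol barrier in free energy (harmonic, 1 atm) above the separated molecules at ωB97M-V/def2-TZVP//B3LYP-D3(BJ)/def2-SVP in the gas phase.

The treatment of low modes after Grimme gives each vibration an entropy between that of a harmonic oscillator and that of a free rotor, closer to the rotor the softer the vibration, and it leaves zero-point energy and enthalpy harmonic. This treatment yields a 34.0 kcal/mol barrier in free energy (low modes after Grimme, 1 atm) above the separated molecules at ωB97M-V/def2-TZVP//B3LYP-D3(BJ)/def2-SVP in the gas phase.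

The choice of standard state is the last item on this list. The harmonic treatment then gives a 31.2 kcal/mol barrier in free energy (harmonic, 1 M) above the separated molecules at ωB97M-V/def2-TZVP//B3LYP-D3(BJ)/def2-SVP in the gas phase. Its counterpart is a 32.1 kcal/mol barrier in free energy (low modes after Grimme, 1 M) above the separated molecules at ωB97M-V/def2-TZVP//B3LYP-D3(BJ)/def2-SVP in the gas phase.

From where is the climb counted? A second starting point is the complex that the two partners form, the minimum at the reactant end of the path. Here the calculation has a 25.3 kcal/mol barrier in electronic energy above the complex of the two partners at ωB97M-V/def2-TZVP//B3LYP-D3(BJ)/def2-SVP in the gas phase. Its free-energy counterpart is a 27.5 kcal/mol barrier in free energy (harmonic, 1 atm) above the complex of the two partners at ωB97M-V/def2-TZVP//B3LYP-D3(BJ)/def2-SVP in the gas phase.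

Where does the step lead? The step has a reaction energy of -35.6 kcal/mol in electronic energy between the separate, relaxed molecules of the two sides at ωB97M-V/def2-TZVP//B3LYP-D3(BJ)/def2-SVP in the gas phase. The path has a reaction energy of -28.2 kcal/mol in electronic energy between the minima at the two ends of the path at ωB97M-V/def2-TZVP//B3LYP-D3(BJ)/def2-SVP in the gas phase. The same path also carries a reaction energy of -30.4 kcal/mol in electronic energy between the minima at the two ends of the path at B3LYP-D3(BJ)/def2-SVP in the gas phase. The blind forecast of -28.0 kcal/mol for the reaction energy in electronic energy between the separate, relaxed molecules of the two sides at ωB97M-V/def2-TZVP//B3LYP-D3(BJ)/def2-SVP in the gas phase lies 7.6 kcal/mol over the calculated value.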